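`C[C:9]1=[N:8][C:5]1(C)[C:4](N)=[O:3]`

What has to happen to the bonds? C9-O3 forms and C9-C5 breaks. The whole step is `C[C:9]1=[N:8][C:5]1(C)[C:4](N)=[O:3]>>C[c:9]1[o:3][c:4](N)[c:5](C)[n:8]1`. In the reactant `C[C:9]1=[N:8][C:5]1(C)[C:4](N)=[O:3]` the atoms C9, N8 and C5 make a three-membered ring, and C5 carries a methyl group and the amide carbon C4, whose oxygen is O3. In the product `C[c:9]1[n:8][c:5](C)[c:4](N)[o:3]1` the atoms C9, O3, C4, C5 and N8 make a five-membered ring, with the amino group still on C4. The drawn structures show something else as well: C4-O3 drops to a single bond, while C4-C5 rises to a double bond. At the saddle point, four of the five labelled atoms form a ring, and a bond that changes only in its computed order lies outside it.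

A sceptic now asks what a barrier for this step means at all. From which point is it counted, in which kind of energy, and at which level were the structures found? The convention comes before any number: barriers are counted from the minimum at the reactant end of the path; unless something else is named they are given in electronic energy, in the gas phase, at B3LYP-D3(BJ)/def2-SVP.

How high is the saddle point at the geometry's own level? The optimised structures yield a barrier of 49.0 kcal/mol in electronic energy above the minimum at the reactant end of the path at B3LYP-D3(BJ)/def2-SVP in the gas phase. And where does the path end? Between its two ends the calculation finds a reaction energy of -24.3 kcal/mol in electronic energy between the minima at the two ends of the path at B3LYP-D3(BJ)/def2-SVP in the gas phase.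

One number at one level is a thin thing to trust. What do the other levels say, each as a single point on the same set of optimised structures? Take the closest name to begin with, the one that leaves out the correction term. There the step has a barrier of 48.8 kcal/mol in electronic energy above the minimum at the reactant end of the path at B3LYP/def2-SVP//B3LYP-D3(BJ)/def2-SVP in the gas phase. As for the shift, in electronic energy in the gas phase, the change from B3LYP-D3(BJ)/def2-SVP to B3LYP/def2-SVP//B3LYP-D3(BJ)/def2-SVP moves the barrier, counted from the minimum at the reactant end of the path, by 0.2 kcal/mol, which counts as about the same. The reaction energy is next to be checked, and it comes out as a reaction energy of -25.2 kcal/mol in electronic energy between the minima at the two ends of the path at B3LYP/def2-SVP//B3LYP-D3(BJ)/def2-SVP in the gas phase.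

Next comes a level with another name in both of its parts. What does it make of the same saddle point? The single points give a barrier of 52.4 kcal/mol in electronic energy above the minimum at the reactant end of the path at M06-2X/def2-TZVP//B3LYP-D3(BJ)/def2-SVP in the gas phase. Set against the starting level, in electronic energy in the gas phase, the change from B3LYP-D3(BJ)/def2-SVP to M06-2X/def2-TZVP//B3LYP-D3(BJ)/def2-SVP raises the barrier, counted from the minimum at the reactant end of the path, by 3.4 kcal/mol. For the two ends of the path this calculation has a reaction energy of -23.0 kcal/mol in electronic energy between the minima at the two ends of the path at M06-2X/def2-TZVP//B3LYP-D3(BJ)/def2-SVP in the gas phase.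

One level remains, sharing its basis set with the one just named. What is its answer for the two ends of the path? It is a reaction energy of -23.2 kcal/mol in electronic energy between the minima at the two ends of the path at ωB97M-V/def2-TZVP//B3LYP-D3(BJ)/def2-SVP in the gas phase. The saddle point then stands at a barrier of 50.5 kcal/mol in electronic energy above the minimum at the reactant end of the path at ωB97M-V/def2-TZVP//B3LYP-D3(BJ)/def2-SVP in the gas phase. How does that stand against the geometry's own level? Here, in electronic energy in the gas phase, the change from B3LYP-D3(BJ)/def2-SVP to ωB97M-V/def2-TZVP//B3LYP-D3(BJ)/def2-SVP raises the barrier, counted from the minimum at the reactant end of the path, by 1.5 kcal/mol.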